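Which bonds change when this borane meets this alkyne, and how high is the barrier?

Read the groups on the reacting atoms off the drawing: `Cl[C:1]#[CH:2].C1CO[BH:8]O1>>Cl/[CH:1]=[CH:2]/[B:8]1OCCO1`. The step drawn here, read from left to right, is a hydroboration of an alkyne by a free monomeric borane, boron and hydrogen adding to one side over four centres. On the alkyne, C1 carries a chlorine and C2 carries a hydrogen, and a triple bond joins the two carbons. The borane is a five-membered ring in which B8 is bonded to two oxygens, those oxygens are linked through two methylene groups, and B8 also carries H8. C2-B8 forms at the hydrogen-bearing carbon, C1-H8 forms at the chlorine-bearing carbon, and B8-H8 breaks. The product is an alkene with a C1-C2 double bond: C1 now bears chlorine and the former H8, C2 bears hydrogen and B8, and chlorine and boron stand trans.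

Electronic energies in the gas phase, barriers from the separated molecules; both levels on geometries from B3LYP-D3(BJ)/def2-SVP. Between B3LYP-D3(BJ)/def2-SVP and B3LYP-D3(BJ)/def2-TZVP this step's barrier moves by +4.7 kcal/mol: from 33.0 kcal/mol to 37.7 kcal/mol. In its class, 67 steps computed alike, the same change comes to +4.1 kcal/mol in the median and to between +3.5 kcal/mol and +5.6 kcal/mol in eight of ten: this step lies inside that span. Add the class's median to a barrier at B3LYP-D3(BJ)/def2-SVP: in eight of ten or more of these steps the sum lay within 1.5 kcal/mol of the barrier at B3LYP-D3(BJ)/def2-TZVP; on a next step of the class allow for as much. If nothing is added, this step's barrier at B3LYP-D3(BJ)/def2-SVP is 4.7 kcal/mol off the one at B3LYP-D3(BJ)/def2-TZVP; the sum with the median, 37.1 kcal/mol, is 0.6 kcal/mol off, within the allowance. This step does not belong to the 67 steps counted.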